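Four ways of joining the same two molecules: how far apart do their barriers really lie? Begin with what is drawn. The diene `C/[CH:7]=[CH:4]/[CH:5]=[CH2:3]` carries a methyl group on C7 and ends in the methylene carbon C3. The ring alkene `O=C1OC[CH:1]=[CH:2]1` is a five-membered lactone in which C2 is bonded to the carbonyl carbon and C1 to the ring methylene group.

The fork has two branches, each split again. On the ortho paths C3-C1 forms and C7-C2 forms, which places the methyl-bearing carbon beside the carbon next to the carbonyl group, as in `C/[CH:7]=[CH:4]/[CH:5]=[CH2:3].O=C1OC[CH:1]=[CH:2]1>>C[C@@H:7]1[CH:4]=[CH:5][CH2:3][C@H:1]2COC(=O)[C@@H:2]12`. On the meta paths the pairing is turned round: C3-C2 forms and C7-C1 forms, giving `C[C@@H:7]1[CH:4]=[CH:5][CH2:3][C@H:2]2C(=O)OC[C@@H:1]12` on the exo meta path. Each pairing comes in an exo and an endo version, and the two versions differ in the configuration at C7 of the product. In every case the reacting atoms form a ring of six atoms at the transition state, C5-C4 rises to a double bond, and C1-C2, C3-C5 and C7-C4 drop to single bonds.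

What has to be known? How far the new bonds have come at each saddle point, how evenly they have come, where the charge sits, and how high each barrier is.

Before any such figure, a word on definitions: bond orders are Wiberg bond orders in the IAO basis and charges are IAO charges, at B3LYP-D3(BJ)/def2-SVP. As to position along the path, the transition state is early in all four paths. For the exo ortho path, on average the two forming bonds stand at 36% of their change in bond order at the transition state of the exo ortho path, with a synchronicity of 0.78 at the transition state of the exo ortho path. For the exo meta path, on average the two forming bonds stand at 35% of their change in bond order at the transition state of the exo meta path, and the calculation assigns it a synchronicity of 0.94 at the transition state of the exo meta path. The endo meta path shows a synchronicity of 0.91 at the transition state of the endo meta path. The endo ortho path shows a synchronicity of 0.73 at the transition state of the endo ortho path. Which of its two new bonds has come further? Here at the transition state of the endo ortho path, C7-C2 is less advanced than C3-C1.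

Where does the charge sit on the lactone carbons? The exo ortho saddle point carries a charge of -0.13 e on C1 at the transition state of the exo ortho path and a charge of -0.23 e on C2. The exo meta saddle point carries a charge of -0.21 e on C2 at the transition state of the exo meta path and a charge of -0.15 e on C1.

Now the heights, and the convention must come before them: energies are given in electronic energy at ωB97M-V/def2-TZVP//B3LYP-D3(BJ)/def2-SVP in the gas phase, unless something else is named, and a barrier is counted from the separated molecules. The exo ortho path has a barrier of 19.1 kcal/mol in electronic energy above the separated molecules at ωB97M-V/def2-TZVP//B3LYP-D3(BJ)/def2-SVP in the gas phase on the exo ortho path. What does turning the pairing round do within the exo pair? In the calculation, going from the exo meta path to the exo ortho path lowers the barrier in electronic energy above the separated molecules at ωB97M-V/def2-TZVP//B3LYP-D3(BJ)/def2-SVP in the gas phase by 1.6 kcal/mol, from 20.7 kcal/mol to 19.1 kcal/mol. And the endo meta path? Set beside the exo ortho path, the barrier in electronic energy above the separated molecules at ωB97M-V/def2-TZVP//B3LYP-D3(BJ)/def2-SVP in the gas phase on the exo ortho path, 19.1 kcal/mol, and that on the endo meta path, 19.9 kcal/mol, are about the same. The endo ortho path comes to a barrier of 19.1 kcal/mol in electronic energy above the separated molecules at ωB97M-V/def2-TZVP//B3LYP-D3(BJ)/def2-SVP in the gas phase on the endo ortho path. Across all four, the computed barriers span a range of 1.6 kcal/mol between the lowest and the highest value of the barrier in electronic energy above the separated molecules at ωB97M-V/def2-TZVP//B3LYP-D3(BJ)/def2-SVP in the gas phase in the series.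

Do the products separate the paths in another way? The computed reaction energies run as follows, in rising order of the reaction energy in electronic energy between the separate, relaxed molecules of the two sides at ωB97M-V/def2-TZVP//B3LYP-D3(BJ)/def2-SVP in the gas phase: the exo meta path, -42.3 kcal/mol, and the exo ortho path, -41.9 kcal/mol, about the same; the endo meta path, -40.3 kcal/mol, and the endo ortho path, -39.8 kcal/mol, about the same.

What do the barriers look like at the level of the geometries themselves? The exo ortho path has a barrier of 11.8 kcal/mol in electronic energy above the separated molecules at B3LYP-D3(BJ)/def2-SVP in the gas phase on the exo ortho path. The endo ortho path has a barrier of 11.6 kcal/mol in electronic energy above the separated molecules at B3LYP-D3(BJ)/def2-SVP in the gas phase on the endo ortho path.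

That leaves the two ortho paths to be set side by side: the barrier in electronic energy above the separated molecules at ωB97M-V/def2-TZVP//B3LYP-D3(BJ)/def2-SVP in the gas phase of the exo ortho path and that of the endo ortho path lie 0.0 kcal/mol apart, which counts as about the same. On the verdict, the exo ortho path and the endo ortho path lie too close to name a winner.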